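What is the barrier of the step `C[C:9]#[N+:1][N-:2]/[CH:4]=[N:5]/c1ccc(Br)cc1>>C[c:9]1[n:1][n:2][cH:4][n:5]1-c1ccc(Br)cc1`, and what becomes of that number when the kind of energy and the level of theory change? C9 carries a methyl group and a triple bond to N1. N1 bears the formal plus charge, and N2, next to it, bears the formal minus charge. N2 is bonded to C4, a carbon with one hydrogen and a double bond to N5, and N5 carries the para-bromophenyl group. C9-N5 forms, joining the methyl-bearing carbon to the aryl-bearing nitrogen. C9-N1 drops from a triple to a double bond, C4-N5 drops to a single bond, and N2-C4 rises to a double bond. The product has a five-membered ring of two carbons and three nitrogens.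

As drawn, from left to right, this step is a ring closure of an N-imidoyl nitrile imine to a 4H-1,2,4-triazole.

How high is the saddle point above the open-chain reactant? How far does that height move from one kind of energy to the next, and from one level to the next?

Here the level is ωB97M-V/def2-TZVP//B3LYP-D3(BJ)/def2-SVP in the gas phase, energies are told in electronic energy and a barrier is measured from the reactant at its lowest located minimum, save where something else is named. The calculation finds a barrier of 4.8 kcal/mol above the reactant at its lowest located minimum, in electronic energy at ωB97M-V/def2-TZVP//B3LYP-D3(BJ)/def2-SVP in the gas phase.

The first correction brings a barrier of 4.2 kcal/mol above the reactant at its lowest located minimum, in electronic energy with zero-point energy at ωB97M-V/def2-TZVP//B3LYP-D3(BJ)/def2-SVP in the gas phase. The same move can be made on the geometry's own level: going from electronic energy to electronic energy with zero-point energy at B3LYP-D3(BJ)/def2-SVP in the gas phase moves the barrier, counted from the reactant at its lowest located minimum, by 0.6 kcal/mol: the two values count as about the same.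

The enthalpy of activation is the enthalpy difference between the saddle point and the reactant, which counts the zero-point energy, the thermal energy and the pressure-volume term on top of the electronic energy. Enthalpy places the step at a barrier of 3.7 kcal/mol above the reactant at its lowest located minimum, in enthalpy at ωB97M-V/def2-TZVP//B3LYP-D3(BJ)/def2-SVP in the gas phase. On the geometry's own level, going from electronic energy to enthalpy at B3LYP-D3(BJ)/def2-SVP in the gas phase lowers the barrier, counted from the reactant at its lowest located minimum, by 1.1 kcal/mol.

Free energy comes in four versions here: two treatments of the low modes, each at two standard states. The harmonic treatment comes to a barrier of 5.1 kcal/mol above the reactant at its lowest located minimum, in free energy (harmonic, 1 atm) at ωB97M-V/def2-TZVP//B3LYP-D3(BJ)/def2-SVP in the gas phase. At the other standard state it stands at a barrier of 5.1 kcal/mol above the reactant at its lowest located minimum, in free energy (harmonic, 1 M) at ωB97M-V/def2-TZVP//B3LYP-D3(BJ)/def2-SVP in the gas phase. The Grimme treatment of the low modes brings a barrier of 4.8 kcal/mol above the reactant at its lowest located minimum, in free energy (low modes after Grimme, 1 atm) at ωB97M-V/def2-TZVP//B3LYP-D3(BJ)/def2-SVP in the gas phase. Its counterpart at the other standard state is a barrier of 4.8 kcal/mol above the reactant at its lowest located minimum, in free energy (low modes after Grimme, 1 M) at ωB97M-V/def2-TZVP//B3LYP-D3(BJ)/def2-SVP in the gas phase. On the geometry's own level, going from electronic energy to free energy (harmonic, 1 atm) at B3LYP-D3(BJ)/def2-SVP in the gas phase moves the barrier, counted from the reactant at its lowest located minimum, by 0.3 kcal/mol: the two values count as about the same. For the low modes after Grimme, going from electronic energy to free energy (low modes after Grimme, 1 atm) at B3LYP-D3(BJ)/def2-SVP in the gas phase moves the barrier, counted from the reactant at its lowest located minimum, by 0.0 kcal/mol: the two values count as about the same.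

Now the geometries stay and the level changes. With the saddle point and the minima on both sides kept as optimised at B3LYP-D3(BJ)/def2-SVP, the barrier in electronic energy above the reactant at its lowest located minimum in the gas phase comes to 6.2 kcal/mol at B3LYP-D3(BJ)/def2-SVP, 5.9 kcal/mol at PBE0-D3(BJ)/def2-TZVP, 6.1 kcal/mol at ωB97X-D/def2-TZVP and 4.8 kcal/mol at ωB97M-V/def2-TZVP. Each level can also be set against the one that gave the geometry. From B3LYP-D3(BJ)/def2-SVP to PBE0-D3(BJ)/def2-TZVP//B3LYP-D3(BJ)/def2-SVP the barrier, counted from the reactant at its lowest located minimum, moves by 0.3 kcal/mol: the two values count as about the same; both barriers are in electronic energy in the gas phase. Likewise, from B3LYP-D3(BJ)/def2-SVP to ωB97X-D/def2-TZVP//B3LYP-D3(BJ)/def2-SVP the barrier, counted from the reactant at its lowest located minimum, moves by 0.1 kcal/mol: the two values count as about the same; both barriers are in electronic energy in the gas phase.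

The step ends at the triazole `Cc1nncn1-c1ccc(Br)cc1`. The calculation records a -48.0 kcal/mol reaction energy between the minima at the two ends of the path, in electronic energy at B3LYP-D3(BJ)/def2-SVP in the gas phase. The step shows a -55.8 kcal/mol reaction energy between the minima at the two ends of the path, in electronic energy at ωB97M-V/def2-TZVP//B3LYP-D3(BJ)/def2-SVP in the gas phase.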